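Reading `CC/[CH:8]=[CH:4]/[CH:5]=[CH2:9].COC(=O)C[CH:3]=[O:6]>>CC[C@@H:8]1[CH:4]=[CH:5][CH2:9][O:6][C@@H:3]1CC(=O)OC` from the left, an ethyl group sits on C8 at one end of the diene, and C9 at the other end is a bare methylene. C3 is the aldehyde carbon, O6 is its carbonyl oxygen, and a methylene links C3 to the ester group.

What must change? C8-C3 and C9-O6 form. C3-O6, C8-C4 and C5-C9 each drop to a single bond, and C4-C5 rises to a double bond. The product is a six-membered ring that holds one oxygen.

As drawn, from left to right, this step is a hetero-Diels-Alder reaction of a diene with a heterodienophile.

How high should the climb be? The forecaster reasoned that the strong carbonyl pi bond would make the aldehyde a weak partner. It judged that the ester group would give only weak activation across the methylene next to C3. The forecaster thought the ethyl group on C8 would help mildly by donation. It expected a barrier above that of an all-carbon cycloaddition with an activated alkene.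

And how far downhill should the step run? The forecaster reasoned that two pi bonds would be traded for two sigma bonds. It expected the strong carbon-oxygen pi bond to leave the reaction less exothermic than an all-carbon cycloaddition.

Which number is meant by the barrier? Energies are given in electronic energy at ωB97M-V/def2-TZVP//B3LYP-D3(BJ)/def2-SVP in the gas phase and a barrier is counted from the separated molecules, unless something else is named. On that footing the saddle point stands at a barrier of 25.2 kcal/mol at ωB97M-V/def2-TZVP//B3LYP-D3(BJ)/def2-SVP in the gas phase, in electronic energy, above the separated molecules. The blind forecast of 27.0 kcal/mol for the barrier in electronic energy above the separated molecules at ωB97M-V/def2-TZVP//B3LYP-D3(BJ)/def2-SVP in the gas phase lies 1.8 kcal/mol over the calculated value and counts as a hit.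

What happens when the kind of energy changes? The first correction brings a barrier of 27.5 kcal/mol at ωB97M-V/def2-TZVP//B3LYP-D3(BJ)/def2-SVP in the gas phase, in electronic energy with zero-point energy, above the separated molecules. Next comes a barrier of 26.5 kcal/mol at ωB97M-V/def2-TZVP//B3LYP-D3(BJ)/def2-SVP in the gas phase, in enthalpy, above the separated molecules. The free energy of activation is the difference in Gibbs free energy between the transition state and the reactants at a stated temperature and standard state. Here the calculation arrives at a barrier of 40.6 kcal/mol at ωB97M-V/def2-TZVP//B3LYP-D3(BJ)/def2-SVP in the gas phase, in free energy (harmonic, 1 atm), above the separated molecules. The treatment of the low modes gives a barrier of 41.6 kcal/mol at ωB97M-V/def2-TZVP//B3LYP-D3(BJ)/def2-SVP in the gas phase, in free energy (low modes after Grimme, 1 atm), above the separated molecules. The change of standard state yields a barrier of 38.7 kcal/mol at ωB97M-V/def2-TZVP//B3LYP-D3(BJ)/def2-SVP in the gas phase, in free energy (harmonic, 1 M), above the separated molecules. With both changes in place the step has a barrier of 39.7 kcal/mol at ωB97M-V/def2-TZVP//B3LYP-D3(BJ)/def2-SVP in the gas phase, in free energy (low modes after Grimme, 1 M), above the separated molecules.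

Where does the count begin? The two partners also form a complex, and that minimum serves as a second zero. From it the saddle point stands at a barrier of 28.9 kcal/mol at ωB97M-V/def2-TZVP//B3LYP-D3(BJ)/def2-SVP in the gas phase, in electronic energy, above the complex of the two partners. The same zero yields a barrier of 32.1 kcal/mol at ωB97M-V/def2-TZVP//B3LYP-D3(BJ)/def2-SVP in the gas phase, in free energy (low modes after Grimme, 1 M), above the complex of the two partners.

Where does the step lead? The path closes with a -22.5 kcal/mol reaction energy at ωB97M-V/def2-TZVP//B3LYP-D3(BJ)/def2-SVP in the gas phase, in electronic energy, between the minima at the two ends of the path. The geometry method yields a -19.2 kcal/mol reaction energy at B3LYP-D3(BJ)/def2-SVP in the gas phase, in electronic energy, between the minima at the two ends of the path. The two sides show a -26.6 kcal/mol reaction energy at ωB97M-V/def2-TZVP//B3LYP-D3(BJ)/def2-SVP in the gas phase, in electronic energy, between the separate, relaxed molecules of the two sides. The blind forecast of -18.0 kcal/mol for the reaction energy in electronic energy between the separate, relaxed molecules of the two sides at ωB97M-V/def2-TZVP//B3LYP-D3(BJ)/def2-SVP in the gas phase lies 8.6 kcal/mol over the calculated value.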